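Shown `C1CC[CH:3]=[N+:4]([O-:2])C1.C/[CH:9]=[CH:1]\C(F)(F)F>>C[C@@H:9]1[O:2][N:4]2CCCC[C@H:3]2[C@@H:1]1C(F)(F)F`, the forecaster thought at once of the trifluoromethyl group.

The step drawn here, read from left to right, is a 1,3-dipolar cycloaddition of a nitrone to an alkene.

Partner A is `[O-:2][N+:4]1=[CH:3]CCCC1`, which bears O2, C3 and N4, and partner B is `C/[CH:9]=[CH:1]\C(F)(F)F`, which bears C1 and C9.

Partner A is a ring of six atoms, with a formal plus charge on its nitrogen and a formal minus charge on its oxygen. O2 sits on N4, and N4 is double-bonded to C3. In partner B, C1 is double-bonded to C9. C1 carries the trifluoromethyl group, and C9 carries the methyl group. On the product side C3-C1 is a new bond and O2-C9 is a new bond, so a second ring closes onto the first at N4 and C3. C3-N4 drops to a single bond, and C1-C9 drops to a single bond.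

The forecaster reasoned that the trifluoromethyl group would pull density away from C1, but was probably mistaken to treat C1, rather than C9, as the alkene's electrophilic carbon. It mistook C3 for the more nucleophilic end of the dipole, which in a nitrone is the oxygen, and so reasoned that C3 would reach for C1. C3-C1 was therefore expected to be the tighter of the two new bonds at the transition state. O2-C9 was expected to close less tightly onto the methyl-bearing carbon.

The height of the barrier called for a second line of thought. The forecaster judged that the trifluoromethyl group would activate the alkene, though less strongly than a carbonyl acceptor would. The forecaster judged that two substituents on one side of the alkene would add some cost. From these two points the forecaster inferred a figure for the barrier.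

The position of the transition state came last. The forecaster reasoned that the step should be strongly exothermic, since two new single bonds would replace two pi bonds. The transition state was therefore expected to lie early. Both new bonds should still be long at that point, and the new ring should be only loosely assembled.

Now to the calculation, which locates a saddle point with a single imaginary frequency of 345i cm-1. Along the path the bonds change in one stage. In the motion across that saddle point, C3-C1 makes up 56% of the stretching of the two forming bonds in the imaginary mode, and O2-C9 makes up 44% of the stretching of the two forming bonds in the imaginary mode.

The carbon-carbon contact comes first in this reading of the geometry, and the optimised structure has C3-C1 at 2.26 Å at the transition state. The forecast of 2.15 Å for C3-C1 turned out 0.11 Å too short, which counts as a hit.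

Turning to the oxygen side of the new ring, the same structure has O2-C9 at 2.02 Å. The forecast of 2.35 Å for O2-C9 turned out 0.33 Å too long. The guess that C3-C1 would be the tighter of the two new bonds did not hold.

The finished ring has C3-C1 at 1.55 Å at the product end of the path and O2-C9 at 1.45 Å.

Lengths are one measure, and the electrons give another. Charges are IAO charges and bond orders are Wiberg bond orders in the IAO basis, at B3LYP-D3(BJ)/def2-SVP. The new bonds stand at a bond order of 0.34 for C3-C1 at the transition state and a bond order of 0.38 for O2-C9. The two old double bonds stand at a bond order of 1.38 for C3-N4 and a bond order of 1.45 for C1-C9. The two forming bonds have made 38% of their change in bond order on average. The blind forecast that the transition state would be early holds: the saddle point is early.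

What of the orbitals on the two separate molecules? Partner A has the HOMO of partner A at -5.6 eV at B3LYP-D3(BJ)/def2-SVP and the LUMO of partner A at -0.4 eV at B3LYP-D3(BJ)/def2-SVP. Partner B has the HOMO of partner B at -7.8 eV at B3LYP-D3(BJ)/def2-SVP and the LUMO of partner B at -0.7 eV at B3LYP-D3(BJ)/def2-SVP. The gap from the HOMO of partner A to the LUMO of partner B at B3LYP-D3(BJ)/def2-SVP, 4.9 eV, is smaller than the gap from the HOMO of partner B to the LUMO of partner A at B3LYP-D3(BJ)/def2-SVP, 7.4 eV. Some charge moves across as the partners meet: partner A has given up 0.07 e of charge at the transition state, and partner B has taken up 0.07 e of charge at the transition state.

That leaves the energies. What follows is electronic energy at ωB97M-V/def2-TZVP on geometries from B3LYP-D3(BJ)/def2-SVP in the gas phase, with each barrier counted from the separated molecules, wherever nothing else is named.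

Each partner pays to reach its shape at the saddle point, and the electronic distortion energy of partner B at B3LYP-D3(BJ)/def2-SVP in the gas phase, 10.2 kcal/mol, is smaller than that of partner A, 11.7 kcal/mol. Once the two are in place, the calculation has an electronic interaction energy of -23.7 kcal/mol between the two distorted partners at the transition state at B3LYP-D3(BJ)/def2-SVP in the gas phase.

For the step as a whole, the computed figure is a -38.0 kcal/mol reaction energy in electronic energy between the separate, relaxed molecules of the two sides at ωB97M-V/def2-TZVP//B3LYP-D3(BJ)/def2-SVP in the gas phase.

Last comes the climb itself: level after level on the same structures (the saddle point and the minima on both sides, from B3LYP-D3(BJ)/def2-SVP), the barrier in electronic energy above the separated molecules in the gas phase reads 3.0 kcal/mol at M06-2X/6-311+G(d,p), 5.7 kcal/mol at M06-2X/def2-TZVP and 4.3 kcal/mol at ωB97M-V/def2-TZVP. The blind forecast of 15.0 kcal/mol for the barrier in electronic energy above the separated molecules at ωB97M-V/def2-TZVP//B3LYP-D3(BJ)/def2-SVP in the gas phase turned out 10.7 kcal/mol too high.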